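To the forecaster, the two structures `Cl[c:4]1[cH:3][cH:1][cH:5]o1` and `O=C/[CH:8]=[CH:9]/C(F)(F)F` suggested a cycloaddition in which both new carbon-carbon bonds would close through one transition state. The forecaster reasoned that the oxygen-containing ring would have to give up its cyclic stabilisation on the way, and it reasoned that the chlorine on C4 should deactivate that ring somewhat. The forecaster thought the trifluoromethyl group and the aldehyde would pull the reacting pair toward a polarised and uneven geometry. From these points, and from an exo approach that it thought would bring no extra stabilisation, the barrier was expected to be considerable.

On the geometry, the forecaster argued that C4 and C9 are the two most encumbered centres of the pair, and it argued that they should repel each other. C4-C9 was therefore expected to be the longer of the two contacts at the transition state, with C5-C8 expected to be the tighter one. The forecaster judged the free-energy balance of the reaction to be close to even or mildly unfavourable. Since it pictured the forming bonds as lying between reactant and product distances, the transition state should in its view be central.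

As drawn, C4-C9 and C5-C8 form. C3-C1 rises to a double bond. C4-C3 drops to a single bond, as do C1-C5 and C9-C8. For what follows, partner A is `Cl[c:4]1[cH:3][cH:1][cH:5]o1`, which bears C1, C3, C4 and C5, and partner B is `O=C/[CH:8]=[CH:9]/C(F)(F)F`, which bears C8 and C9. The reacting atoms form a ring of six atoms at an exo saddle point, which has the aldehyde carbonyl s-cis to the reacting double bond beside it and is characterised by a single imaginary frequency of 479i cm-1.

The geometry comes before the energies. The optimised saddle point has C4-C9 at 2.01 Å at the transition state. On this contact, the forecast of 2.45 Å for C4-C9 is 0.44 Å longer than the calculated value. The other contact is found as C5-C8 at 2.27 Å. The forecast of 2.10 Å for C5-C8 is 0.17 Å shorter than the calculated value.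

How far the bonding has come is a separate question from distance, and by bond order is meant the Wiberg bond order in the IAO basis, by charge the IAO charge, at B3LYP-D3(BJ)/def2-SVP. By that count C4-C9 has covered 51% of the way to its product bond order at the transition state, while C5-C8 has covered 36% of the way to its product bond order. Across both, on average the two forming bonds stand at 44% of their change in bond order. As to the position of the saddle point along the path, the blind forecast that the transition state would be central holds: the saddle point is central.

Charge moves between the two molecules as well: partner A has given up 0.21 e of charge at the transition state, and partner B has taken up 0.21 e of charge at the transition state.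

The energies remain, and a convention is needed for them: what follows is free energy (harmonic, 1 M) at ωB97M-V/def2-TZVP on geometries from B3LYP-D3(BJ)/def2-SVP in the gas phase wherever nothing else is named, with each barrier counted from the separated molecules. The balance between the two sides comes out as a -1.6 kcal/mol reaction energy in free energy (harmonic, 1 M) between the separate, relaxed molecules of the two sides at ωB97M-V/def2-TZVP//B3LYP-D3(BJ)/def2-SVP in the gas phase. A decomposition is available in electronic energy, where the 22.0 kcal/mol of electronic energy to distort partner A, the 15.1 kcal/mol of electronic energy to distort partner B and the electronic interaction energy of -25.6 kcal/mol between them add up to the barrier of 11.5 kcal/mol in electronic energy above the separated molecules at B3LYP-D3(BJ)/def2-SVP in the gas phase. The climb itself is obtained as a 29.1 kcal/mol barrier in free energy (harmonic, 1 M) above the separated molecules at ωB97M-V/def2-TZVP//B3LYP-D3(BJ)/def2-SVP in the gas phase. Against this value, the blind forecast of 29.0 kcal/mol for the barrier in free energy (harmonic, 1 M) above the separated molecules at ωB97M-V/def2-TZVP//B3LYP-D3(BJ)/def2-SVP in the gas phase lies 0.1 kcal/mol under the calculated value and counts as a hit.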